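`[CH:3]#[N+:5][NH-:6].C/[CH:1]=[CH:9]/CC#N`

What happens to this ring closure when the group on C9 is cyanomethyl in one case and tert-butoxy in the other?

Start with the groups on the reacting atoms as drawn. The cyanomethyl member is `[CH:3]#[N+:5][NH-:6].C/[CH:1]=[CH:9]/CC#N>>C[C@H:1]1[NH:6][N:5]=[CH:3][C@@H:9]1CC#N`, and the tert-butoxy member is `[CH:3]#[N+:5][NH-:6].CC(C)(C)O/[CH:9]=[CH:1]/C>>CC(C)(C)O[C@@H:9]1[CH:3]=[N:5][NH:6][C@H:1]1C`. In both, the alkene carries a methyl group on C1, and the varied group stands directly on C9, one of the atoms that takes on a new bond. The cyanomethyl group reaches C9 through its methylene carbon, while the tert-butoxy group reaches it through oxygen. The other partner is the same in both, with C3, N5 and N6 in a row. C3-C9 forms and N6-C1 forms, so a five-membered ring closes.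

From the structures one would expect the cyanomethyl group to act only as a mild acceptor, with its methylene between the cyano group and the double bond. The forecaster reasoned that the tert-butoxy group should push electrons into the alkene and favour joining C3 to C1. It reasoned that the drawn path, joining C3 to C9, would run against that polarization. The tert-butyl group should also stand in the way of C3 as it approaches C9. The forecaster concluded that the cyanomethyl member should have the lower barrier and put a size on the gap.

For the energies, the level is ωB97M-V/def2-TZVP//B3LYP-D3(BJ)/def2-SVP in the gas phase, the energies are given in electronic energy and a barrier is counted from the separated molecules, unless something else is named. On the two barriers, the blind forecast that the cyanomethyl member would have the lower barrier holds: the barrier in electronic energy above the separated molecules at ωB97M-V/def2-TZVP//B3LYP-D3(BJ)/def2-SVP in the gas phase for the cyanomethyl member, 7.6 kcal/mol, is lower than that for the tert-butoxy member, 11.6 kcal/mol. In terms of the gap between them, the barrier in electronic energy above the separated molecules at ωB97M-V/def2-TZVP//B3LYP-D3(BJ)/def2-SVP in the gas phase of the tert-butoxy member lies 4.0 kcal/mol above that of the cyanomethyl member. The blind forecast of 2.0 kcal/mol for the gap by which the cyanomethyl member would lie below the other, both barriers taken in electronic energy above the separated molecules at ωB97M-V/def2-TZVP//B3LYP-D3(BJ)/def2-SVP in the gas phase, came out 2.0 kcal/mol too small, which counts as a hit.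

Now look inside each transition state. Charges are IAO charges and bond orders are Wiberg bond orders in the IAO basis, at B3LYP-D3(BJ)/def2-SVP. The varied group stands on C9, and C3-C9 is the new bond at that atom, with N6-C1 as the other. C3-C9 and N6-C1 are about equally far along at the transition state of the cyanomethyl member, and at the transition state of the tert-butoxy member, C3-C9 and N6-C1 are about equally far along. Across the pair, the two members are about the same in the share of its change in bond order that C3-C9 has made, the share of its change in bond order that N6-C1 has made, the charge on C3 and the charge on N6, all at the transition state.

The two alkene carbons are the atoms to read now. At C9, the charge on C9 at the transition state of the cyanomethyl member, -0.16 e, is more negative than that at the transition state of the tert-butoxy member, 0.05 e. At C1, the charge on C1 at the transition state of the cyanomethyl member, -0.11 e, is more positive than that at the transition state of the tert-butoxy member, -0.15 e.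

As for the place on the path, the transition state is early in both members. The step ends in the closed ring, and the reaction energy in electronic energy between the separate, relaxed molecules of the two sides at ωB97M-V/def2-TZVP//B3LYP-D3(BJ)/def2-SVP in the gas phase for the cyanomethyl member, -68.2 kcal/mol, is lower than that for the tert-butoxy member, -66.1 kcal/mol. For a second reading of the two barriers, the barrier in electronic energy above the separated molecules at B3LYP-D3(BJ)/def2-SVP in the gas phase for the cyanomethyl member, 4.0 kcal/mol, is lower than that for the tert-butoxy member, 8.3 kcal/mol.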